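The bonds to be made and broken in `[CH2:8]=[O+:6][O-:3].COC(=O)CC1([OH:1])CCCC1>>COC(=O)CC1([O:1][CH2:8][O:6][OH:3])CCCC1` are three: C8-O1 forms, O3-H1 forms and O1-H1 breaks. The step drawn here, read from left to right, is an addition of the O-H bond of a single water or alcohol molecule across a carbonyl oxide, computed in the gas phase. In the carbonyl oxide `[CH2:8]=[O+:6][O-:3]`, C8 is a methylene carbon doubly bonded to O6; O6 bears the formal positive charge, and O3, the terminal atom, bears the formal negative charge. The alcohol `COC(=O)CC1(O)CCCC1` is built on a five-membered carbocycle, and one ring carbon bears both the hydroxyl group and a side chain with a methyl ester group. In the labelled form `COC(=O)CC1([OH:1])CCCC1`, the hydroxyl oxygen is O1 and its hydrogen is H1. The ring and the ester group carry no labels and stay as drawn from left to right. In the drawn product `COC(=O)CC1([O:1][CH2:8][O:6][OH:3])CCCC1`, O1 is joined to C8, C8 to O6, O6 to O3, and O3 to the former H1. C8 is the atom that receives O1, and O3 is the atom that receives H1. C8-O6 drops to a single bond, and the formal charges on O6 and O3 are gone. What the drawing leaves open is the course of these changes along the path, and how high the path climbs. Unless something else is named, an energy here is an electronic energy at B3LYP-D3(BJ)/def2-SVP in the gas phase and a barrier is counted from the complex of the two partners. The bond orders are of Wiberg's kind, in the IAO basis. The atoms to watch are C8, O1, O3 and H1. 25% into the stretch of the path in which the bonds change, the electronic energy at B3LYP-D3(BJ)/def2-SVP in the gas phase stands at 10.0 kcal/mol above the complex of the two partners; C8-O1 is 2.05 Å long (bond order 0.30), O3-H1 is 1.56 Å long (0.22), O1-H1 is 1.04 Å long (0.66). Where does the transition state lie? The transition state lies at 29% of the stretch of the path in which the bonds change. How high is that saddle point? Computed, the climb comes out as a 10.1 kcal/mol barrier at B3LYP-D3(BJ)/def2-SVP in the gas phase, in electronic energy, above the complex of the two partners. Beside it stands a 9.3 kcal/mol barrier at ωB97M-V/def2-TZVP//B3LYP-D3(BJ)/def2-SVP in the gas phase, in electronic energy, above the complex of the two partners. How far have the three bonds come at the saddle point? At the transition state the three forming and breaking bonds stand, on average, at 22% of their change in bond order; under 40% counts as early and over 60% as late, so it is early; the per cent of the stretch measures something else, the place on the way. Do O3-H1 and O1-H1, the two bonds at H1, change together or one after the other? Along the path O3-H1 and O1-H1 change together. How do these two bonds stand against C8-O1 at the saddle point? At the transition state, O3-H1 is less advanced than C8-O1, and at the transition state, O1-H1 is less advanced than C8-O1. On the product side of the path, the bonds to read are again C8-O1, O3-H1 and O1-H1. 98% into the stretch of the path in which the bonds change, the electronic energy at B3LYP-D3(BJ)/def2-SVP in the gas phase stands at 25.6 kcal/mol below the complex of the two partners; C8-O1 is 1.42 Å long (bond order 0.95), O3-H1 is 0.98 Å long (0.80), O1-H1 is 1.85 Å long (0.07). The point at 98% of that stretch is not the path's end: its energy stands 4.9 kcal/mol above the minimum at the product end of the path. The calculation gives a reaction energy of -30.5 kcal/mol at B3LYP-D3(BJ)/def2-SVP in the gas phase, in electronic energy, between the minima at the two ends of the path.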